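In this case ammonia borane, `[BH3-:8][NH3+:7]`, meets the imine `C/[N:5]=[CH:1]/C(OC)OC`. As drawn, the reacting carbon C1 carries one hydrogen and a neighbouring carbon with two methoxy groups, and it is double-bonded to N5, which bears a methyl group. In the other molecule B8 holds a formal negative charge and N7 a formal positive one, and each of them carries three hydrogens. The labelled equation is `[BH3-:8][NH3+:7].COC(OC)/[CH:1]=[N:5]/C>>[BH2:8][NH2:7].COC(OC)[CH2:1][NH:5]C`.

Reading the two sides against each other shows what has to happen. H8 is bound to B8 at the start and to C1 at the end: B8-H8 breaks and H8-C1 forms. H7 is bound to N7 at the start and to N5 at the end: H7-N7 breaks and H7-N5 forms. C1-N5 drops to a single bond. What remains of the donor of the two hydrogens is `BN`, drawn free of formal charges, and the imine has become the amine `CNCC(OC)OC`.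

The structures say which bonds change; they give no height for the saddle point. How high is it, and how does the number depend on the level at which the energy is evaluated? A convention is needed beforehand: the level is B3LYP-D3(BJ)/def2-SVP in the gas phase and the energies are given in electronic energy, unless something else is named; a barrier is counted from the separated molecules.

With the saddle point and the minima located there, the geometry's own level yields a barrier of 3.4 kcal/mol in electronic energy above the separated molecules at B3LYP-D3(BJ)/def2-SVP in the gas phase. A single point with the same basis set returns a barrier of 11.4 kcal/mol in electronic energy above the separated molecules at B3LYP/def2-SVP//B3LYP-D3(BJ)/def2-SVP in the gas phase. The remaining single point comes out as a barrier of 9.4 kcal/mol in electronic energy above the separated molecules at M06-2X/def2-TZVP//B3LYP-D3(BJ)/def2-SVP in the gas phase.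

What of the energy between the two sides of the equation? The geometry's own level has a -31.0 kcal/mol reaction energy in electronic energy between the separate, relaxed molecules of the two sides at B3LYP-D3(BJ)/def2-SVP in the gas phase. Next stands a -30.3 kcal/mol reaction energy in electronic energy between the separate, relaxed molecules of the two sides at B3LYP/def2-SVP//B3LYP-D3(BJ)/def2-SVP in the gas phase. The list closes with a -32.6 kcal/mol reaction energy in electronic energy between the separate, relaxed molecules of the two sides at M06-2X/def2-TZVP//B3LYP-D3(BJ)/def2-SVP in the gas phase.

The shifts of the barrier against the geometry's own level are taken in the same order. In electronic energy in the gas phase, the change from B3LYP-D3(BJ)/def2-SVP to B3LYP/def2-SVP//B3LYP-D3(BJ)/def2-SVP raises the barrier, counted from the separated molecules, by 8.0 kcal/mol. In electronic energy in the gas phase, the change from B3LYP-D3(BJ)/def2-SVP to M06-2X/def2-TZVP//B3LYP-D3(BJ)/def2-SVP raises the barrier, counted from the separated molecules, by 6.0 kcal/mol.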